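`FC(F)(F)C(F)(F)[CH:5]=[CH2:7].CC(C)[C:2](=[O:9])[O:4][OH:1]>>FC(F)(F)C(F)(F)[C@@H:5]1[CH2:7][O:1]1.CC(C)[C:2]([OH:9])=[O:4]`

`c1cc([CH:5]=[CH2:7])cs1.CC(C)[C:2](=[O:9])[O:4][OH:1]>>c1cc([C@H:5]2[CH2:7][O:1]2)cs1.CC(C)[C:2]([OH:9])=[O:4]`

Read from left to right, both reactions drawn here are of one class: each is an epoxidation of an alkene by a peracid (the Prilezhaev reaction).

Same in both reactions: the oxidant, peroxyisobutyric acid. Its carbonyl carbon C2 carries an isopropyl group, the doubly bonded O9 and the singly bonded O4. O4 is joined to O1, and O1 carries H1. Also the same: the alkene part, a vinyl group in which C5 is double-bonded to the terminal methylene carbon C7.

The bond changes are shared as well. C7-O1 and C5-O1 form, and O1-O4 breaks, which hands O1 to the alkene. O1-H1 breaks and H1-O9 forms, which puts the hydrogen on the old carbonyl oxygen. C7-C5 drops to a single bond, C2-O9 drops to a single bond, and O4-C2 rises to a double bond.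

One thing is changed: the group on C5. In the pentafluoroethyl member it is a two-carbon chain: the carbon bound to C5 carries two fluorines, the next carbon three. In the 3-thienyl member it is a thiophene ring, five-membered, with four carbons and one sulfur. A ring carbon is bound to C5, and one ring carbon stands between that carbon and the sulfur. In both members the group sits directly on C5, an atom that gains a new bond to O1.

In each reaction the alkene becomes an epoxide, a three-membered ring of two carbons and one oxygen, bearing the changed group. The peracid becomes isobutyric acid.

For either member a barrier is the height above the separated molecules; no structure is optimised anew for the other kind of energy: geometries and harmonic frequencies are those of B3LYP-D3(BJ)/def2-SVP; the level and the medium stay the same throughout: B3LYP-D3(BJ)/def2-SVP, in the gas phase; two barriers that lie 1.0 kcal/mol or less apart count as too close to call; the free energies are for 298.15 K, each molecule taken as an ideal gas at 1 atm; the free energy, unlike the electronic energy, counts that two separate molecules give up free motion to reach one saddle point.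

The pentafluoroethyl member comes to a barrier of 17.6 kcal/mol in electronic energy, the 3-thienyl member to one of 12.7 kcal/mol, a gap of 4.9 kcal/mol with the 3-thienyl member as the lower.

In free energy the calculation gives 28.4 kcal/mol for the pentafluoroethyl member and 23.1 kcal/mol for the 3-thienyl member: the 3-thienyl member has the lower barrier, by 5.3 kcal/mol.

With the change of the kind of energy the pentafluoroethyl member's barrier moves by +10.8 kcal/mol and the 3-thienyl member's by +10.4 kcal/mol; the gap, the 3-thienyl member's barrier less the pentafluoroethyl member's, goes from -4.9 kcal/mol to -5.3 kcal/mol: a move of 0.4 kcal/mol.

Over 551 counted pairs, made of 404 reactions of this class, a single barrier moves by a median of 10.9 kcal/mol, the gap of a pair by a median of 0.3 kcal/mol, signs left aside; eight of ten gaps stay within 0.8 kcal/mol; counted over the 390 pairs whose gap is called in electronic energy: the same order in free energy in 361, the other order in none, too close to call in 29; this pair is among those counted.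

For a further pair of this class, the gap in free energy is estimated as the gap in electronic energy, plus or minus 0.8 kcal/mol in eight cases of ten; a barrier by itself moves by 10.9 kcal/mol in the median, at least twice as far as a gap (0.3 kcal/mol); how true the harmonic treatment is lies outside these numbers.

For this pair the gap's move is 0.4 kcal/mol: within the 0.8 kcal/mol that covers eight cases of ten; the order of the two holds, with the 3-thienyl member the lower in electronic energy as in free energy.

How often such an estimate holds was counted on some computed cases of the class; for further cases it may hold less often.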